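`O[CH:2]=[O:9].N/[CH:7]=[CH:6]\O`

Groups at the reacting atoms, read off the drawing: C2 is the carbonyl carbon of formic acid, with a hydroxyl group and a hydrogen on it and O9 double-bonded to it; C7 and C6 are the two ends of a carbon-carbon double bond, C7 with an amino group and a hydrogen, C6 with a hydroxyl group and a hydrogen. The step as drawn: `O[CH:2]=[O:9].N/[CH:7]=[CH:6]\O>>N[CH:7]1[C@H:2](O)[O:9][C@H:6]1O`. The class of this step gathers steps that start from two molecules, drawn from a public data set and recomputed at one level, in each of which, as here, a carbon-carbon bond forms, a carbon-oxygen bond forms, a carbon-carbon double bond becomes a single bond and a carbon-oxygen double bond becomes a single bond. Membership goes by the changing bonds and by which of them share an atom, not by what else the molecules bear; the largest member has 10 non-hydrogen atoms.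

The two molecules are `[O:9]=[CH:2]O`, formic acid, and `N/[CH:7]=[CH:6]\O`, an enol with an amino group on its other alkene carbon. The carbonyl group meets the alkene: C7-C2 forms and C6-O9 forms in the same step. C6-C7 drops to a single bond, and C2-O9 drops to a single bond. At the saddle point the reacting atoms C2, O9, C6 and C7 form a ring. The product `N[CH:7]1[C@H:2](O)[O:9][C@H:6]1O` is an oxetane, with O9 as its ring oxygen. Its C2 and C6 each bear a hydroxyl group and the ring oxygen, and its C7 bears the amino group. C2 and C6 are drawn with a set configuration, C7 with none.

The two barriers are taken from the separated molecules; one level serves throughout, B3LYP-D3(BJ)/def2-SVP in the gas phase, for geometries and harmonic frequencies too; in this class two molecules meet at the saddle point. To the electronic barrier is added the change in zero-point energy, the energy that a molecule's vibrations keep even at absolute zero. +0.9 kcal/mol: that is the correction of this step, whose barrier is 50.9 kcal/mol in electronic energy and 51.8 kcal/mol with zero-point energy. 181 steps of the class are counted: their median correction is +1.0 kcal/mol, and four of five run from +0.1 kcal/mol to +2.0 kcal/mol; this step's correction lies inside that range. A margin of 1.0 kcal/mol around the electronic barrier plus 1.0 kcal/mol took in at least four in five of these steps: keep it for a further step. 50.9 kcal/mol plus 1.0 kcal/mol makes 51.9 kcal/mol; computed: 51.8 kcal/mol; the gap, 0.1 kcal/mol, lies inside the margin.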